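`Br/[C:8]([CH3:7])=[CH:6]/[CH:1]=[O:3]`

In the reactant as drawn, C8 carries a bromine atom and the methyl carbon C7, and a double bond joins C8 to C6. C6 is bonded to C1, the carbon of the aldehyde group, whose oxygen is O3. A chain of five heavy atoms, C7, C8, C6, C1 and O3, therefore links the methyl group to the oxygen. The reaction reads `Br/[C:8]([CH3:7])=[CH:6]/[CH:1]=[O:3]>>Br[C:8](=[CH2:7])/[CH:6]=[CH:1]\[OH:3]`. H7 leaves C7 and ends on O3: the H7-C7 bond breaks and the H7-O3 bond forms. In the drawing, C7-C8 and C6-C1 each rise to a double bond, while C8-C6 and C1-O3 each drop to a single bond. The bromine stays on C8 on both sides.

The step drawn here, read from left to right, is a [1,5] sigmatropic shift of hydrogen from a methyl group, cis to the carbonyl group, to the oxygen of an enone or enal, giving a dienol.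

The forecaster reasoned that the electrons would reorganise in one cyclic motion. It thought that the breaking of H7-C7 and the making of H7-O3 would belong to the same transition state, so the two changes were expected to run together on a path of one stage. The forecaster judged the dienol to be less stable than the aldehyde because a carbon-oxygen double bond would be traded for a weaker carbon-carbon double bond. The step was therefore expected to cost energy, and the forecaster reasoned that this cost would push the transition state toward the product side and make it late. The forecaster also reasoned that the same cost would add to the barrier of the cyclic shift.

For everything below, the level is B3LYP-D3(BJ)/def2-SVP in the gas phase, the energies are given in electronic energy and a barrier is counted from the minimum at the reactant end of the path, unless something else is named. For the bonds, by bond order is meant the Wiberg bond order in the IAO basis.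

The atom to watch is H7, with C7 and O3 as its two partners. 5% into the stretch of the path in which the bonds change, the electronic energy at B3LYP-D3(BJ)/def2-SVP in the gas phase stands at 9.0 kcal/mol above the minimum at the reactant end of the path; H7-O3 is 1.90 Å long (bond order 0.04), H7-C7 is 1.10 Å long (0.88).

Where does the transition state lie? The transition state is reached at 48% of the stretch of the path in which the bonds change. The blind forecast that the transition state would be late does not hold: judged by how far the bond changes have come at the transition state, 55% on average (under 40% early, over 60% late), the transition state is central; the per cent of the stretch says where it lies on the way, which is another measure.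

How high is that saddle point? The calculation gives a barrier of 29.3 kcal/mol above the minimum at the reactant end of the path, in electronic energy at ωB97M-V/def2-TZVP//B3LYP-D3(BJ)/def2-SVP in the gas phase. The path itself has a barrier of 27.1 kcal/mol above the minimum at the reactant end of the path, in electronic energy at B3LYP-D3(BJ)/def2-SVP in the gas phase. The blind forecast of 38.0 kcal/mol for the barrier in electronic energy above the minimum at the reactant end of the path at B3LYP-D3(BJ)/def2-SVP in the gas phase lies 10.9 kcal/mol over the calculated value.

How do H7-C7 and H7-O3 stand against each other at the transition state? H7-C7 and H7-O3 are about equally far along at the transition state. Over the whole stretch, H7-C7 reaches half of its change at 46% of the stretch of the path in which the bonds change, and H7-O3 reaches half of its change at 48% of that stretch. On the sequence of the two bonds, the blind forecast that the two bonds would change together along the path is left without a verdict here. The forecast that the path would run in one stage holds: the path has a single stage.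

Further along, the bond to read is H7-O3, with H7-C7 beside it. 77% into the stretch of the path in which the bonds change, the electronic energy at B3LYP-D3(BJ)/def2-SVP in the gas phase stands at 17.9 kcal/mol above the minimum at the reactant end of the path; H7-O3 is 0.99 Å long (bond order 0.73), H7-C7 is 1.76 Å long (0.11).

The path goes on beyond the point at 77% of that stretch: the energy there is still 6.9 kcal/mol above the minimum at the product end of the path. The step shows a reaction energy that comes to 11.0 kcal/mol between the minima at the two ends of the path, in electronic energy at B3LYP-D3(BJ)/def2-SVP in the gas phase.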